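`CC1=[C:6]([CH:8]=[C:9]=O)[C:7](=O)C1`

Look at the ring of atoms in which the bonds change: C6, C7, C9 and C8. At the saddle point these four reacting atoms form a ring of four atoms, and everything that happens in this step happens among them.

Start from the reactant, `CC1=[C:6]([CH:8]=[C:9]=O)[C:7](=O)C1`. You see a small carbocycle that holds C6 and the carbonyl carbon C7 side by side. On C6 hangs a side chain: C8, which carries one hydrogen, and then C9, the central carbon of a ketene group. What has to happen to reach the product, `CC1=[C:6]=[CH:8][C:9](=O)[C:7](=O)C1`? C7-C9 forms, so the carbonyl carbon is handed over to the ketene carbon. C7-C6 breaks, so C7 leaves its old neighbour. C8-C6 rises to a double bond, and C9-C8 drops to a single bond. Count the ring of the drawn product and you find six atoms where the drawn reactant had four; C8 and C9 have been taken into the cycle, and two carbonyl groups now stand next to each other at C9 and C7.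

The saddle point and the minima on both sides of it were optimised at B3LYP-D3(BJ)/def2-SVP; every other level you will meet is a single point on those geometries. Two things are open. How high is the barrier of this shift of C7? And how much does the answer depend on the level that is asked?

One convention before any energy: unless something else is named, an energy here is an electronic energy at B3LYP-D3(BJ)/def2-SVP in the gas phase, and a barrier is counted from the minimum at the reactant end of the path.

Now the barriers. According to the calculation, on the geometries optimised at B3LYP-D3(BJ)/def2-SVP, the saddle point's and those of the minima on both sides, the barrier in electronic energy above the minimum at the reactant end of the path in the gas phase comes to 74.4 kcal/mol at B3LYP-D3(BJ)/def2-SVP, 75.6 kcal/mol at B3LYP/def2-SVP, 77.5 kcal/mol at M06-2X/def2-TZVP and 77.5 kcal/mol at ωB97M-V/def2-TZVP.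

And the reaction energies? The geometry's own level gives a reaction energy in electronic energy between the minima at the two ends of the path at B3LYP-D3(BJ)/def2-SVP in the gas phase that comes to 27.5 kcal/mol. Next you have a reaction energy in electronic energy between the minima at the two ends of the path at B3LYP/def2-SVP//B3LYP-D3(BJ)/def2-SVP in the gas phase that comes to 29.6 kcal/mol. Then there is a reaction energy in electronic energy between the minima at the two ends of the path at M06-2X/def2-TZVP//B3LYP-D3(BJ)/def2-SVP in the gas phase that comes to 27.8 kcal/mol. The fourth level yields a reaction energy in electronic energy between the minima at the two ends of the path at ωB97M-V/def2-TZVP//B3LYP-D3(BJ)/def2-SVP in the gas phase that comes to 26.9 kcal/mol.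

What remains are the shifts of the barrier against the geometry's own level, in the same order. To begin, in electronic energy in the gas phase, the change from B3LYP-D3(BJ)/def2-SVP to B3LYP/def2-SVP//B3LYP-D3(BJ)/def2-SVP raises the barrier, counted from the minimum at the reactant end of the path, by 1.2 kcal/mol. Next, in electronic energy in the gas phase, the change from B3LYP-D3(BJ)/def2-SVP to M06-2X/def2-TZVP//B3LYP-D3(BJ)/def2-SVP raises the barrier, counted from the minimum at the reactant end of the path, by 3.1 kcal/mol. Finally, in electronic energy in the gas phase, the change from B3LYP-D3(BJ)/def2-SVP to ωB97M-V/def2-TZVP//B3LYP-D3(BJ)/def2-SVP raises the barrier, counted from the minimum at the reactant end of the path, by 3.1 kcal/mol.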